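Student: Which atoms react in this step, and what sits on each of them?

Tutor: Read the groups off the drawing. In `C[Si](C)(C)[N:7]=[N+:8]=[N-:4].Br[C:2]#[CH:6]>>C[Si](C)(C)[n:7]1[n:8][n:4][c:2](Br)[cH:6]1`, a trimethylsilyl group sits on N7, a bromine atom on C2 and a hydrogen atom on C6.

The step drawn here, read from left to right, is a 1,3-dipolar cycloaddition of an azide to an alkyne.

Now take the two molecules one at a time. Trimethylsilyl azide is a chain of three nitrogens, N7, N8 and N4, with N7-N8 and N8-N4 both drawn as double bonds. N7 is the end of the chain that carries silicon, and that silicon carries three methyl groups. N8, in the middle, bears a formal positive charge and has no substituent. N4, at the bare end, bears a formal negative charge and has no substituent either. The other molecule is bromoacetylene: two carbons joined by the triple bond C6-C2, with one substituent on each carbon.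

Which ends meet? Two bonds form, N7-C6 and N4-C2. The nitrogen that carries silicon joins the carbon that carries hydrogen, and the bare nitrogen joins the carbon that carries bromine. No atom leaves either molecule.

What is new in the product is a ring of five atoms, three nitrogens and two carbons, and N7-N8, N8-N4 and C6-C2 are now bonds of that ring. N7 bears the silicon, C2 the bromine and C6 the hydrogen, while N8 and N4 bear no substituent, and the formal charges of the azide are gone.

Gas phase, electronic energies, barriers from the separated molecules; the geometries come from B3LYP-D3(BJ)/def2-SVP. -2.7 kcal/mol: by so much this step's barrier moves from M06-2X/def2-TZVP, 25.1 kcal/mol, to ωB97M-V/def2-TZVP, 22.4 kcal/mol. Eight of ten of the 131 steps of its class computed alike show a move between -3.2 kcal/mol and -2.3 kcal/mol, with a median of -2.7 kcal/mol: this step lies inside that span. Add the class's median to a barrier at M06-2X/def2-TZVP: in eight of ten or more of these steps the sum lay within 0.5 kcal/mol of the barrier at ωB97M-V/def2-TZVP; on a next step of the class allow for as much. For this step too the sum came within the allowance: 22.4 kcal/mol, 0.0 kcal/mol from its barrier at ωB97M-V/def2-TZVP; without the median added the miss is 2.7 kcal/mol; this step is itself among the 131 steps counted.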